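`Br[c:4]1[cH:1][cH:7]o[cH:2]1.CS(=O)(=O)[C:5](C)=[CH2:3]`

Before any number is quoted, what has to happen? Two bonds form, C7-C3 and C2-C5, between the furan `Br[c:4]1[cH:1][cH:7]o[cH:2]1` and the alkene `CS(=O)(=O)[C:5](C)=[CH2:3]`. Within the furan, C7-C1 drops to a single bond, C4-C2 drops to a single bond, and C1-C4 rises to a double bond. In the alkene, C3-C5 drops to a single bond. The reacting atoms form a ring of six atoms at the transition state, and the approach is exo. The product is `C[C@]1(S(C)(=O)=O)C[C@@H]2C=C(Br)[C@H]1O2`.

How high is the saddle point, and in what sense of the word high? A convention has to be fixed at the outset: energies are given in electronic energy at ωB97M-V/def2-TZVP//B3LYP-D3(BJ)/def2-SVP in the gas phase, unless something else is named, and a barrier is counted from the separated molecules. Under that convention the calculation finds a barrier of 18.4 kcal/mol in electronic energy above the separated molecules at ωB97M-V/def2-TZVP//B3LYP-D3(BJ)/def2-SVP in the gas phase.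

What does the zero-point energy do to it? The answer is a barrier of 19.8 kcal/mol in electronic energy with zero-point energy above the separated molecules at ωB97M-V/def2-TZVP//B3LYP-D3(BJ)/def2-SVP in the gas phase. The enthalpy of activation is the enthalpy of the saddle point minus that of the starting molecules, thermal terms included. For this step it comes out as a barrier of 19.1 kcal/mol in enthalpy above the separated molecules at ωB97M-V/def2-TZVP//B3LYP-D3(BJ)/def2-SVP in the gas phase. And the free energy? Computed with harmonic frequencies throughout, it is a barrier of 33.6 kcal/mol in free energy (harmonic, 1 atm) above the separated molecules at ωB97M-V/def2-TZVP//B3LYP-D3(BJ)/def2-SVP in the gas phase. How are the low modes handled? With the other treatment the result is a barrier of 34.2 kcal/mol in free energy (low modes after Grimme, 1 atm) above the separated molecules at ωB97M-V/def2-TZVP//B3LYP-D3(BJ)/def2-SVP in the gas phase. Which standard state is meant? Changing it, with harmonic frequencies, leaves a barrier of 31.8 kcal/mol in free energy (harmonic, 1 M) above the separated molecules at ωB97M-V/def2-TZVP//B3LYP-D3(BJ)/def2-SVP in the gas phase, and with the low modes treated, a barrier of 32.3 kcal/mol in free energy (low modes after Grimme, 1 M) above the separated molecules at ωB97M-V/def2-TZVP//B3LYP-D3(BJ)/def2-SVP in the gas phase.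

What do other levels make of the same geometries? Side by side, the barrier in electronic energy above the separated molecules in the gas phase, always with the saddle point and the minima on both sides as optimised at B3LYP-D3(BJ)/def2-SVP, comes to 13.0 kcal/mol at B3LYP-D3(BJ)/def2-SVP, 14.0 kcal/mol at B3LYP-D3(BJ)/6-31G(d), 14.5 kcal/mol at PBE0-D3(BJ)/def2-TZVP and 18.4 kcal/mol at ωB97M-V/def2-TZVP. As for the single shifts, set against B3LYP-D3(BJ)/def2-SVP, B3LYP-D3(BJ)/6-31G(d)//B3LYP-D3(BJ)/def2-SVP moves the barrier, counted from the separated molecules, by 1.0 kcal/mol, which counts as about the same, both in electronic energy in the gas phase. Likewise, set against B3LYP-D3(BJ)/def2-SVP, PBE0-D3(BJ)/def2-TZVP//B3LYP-D3(BJ)/def2-SVP raises the barrier, counted from the separated molecules, by 1.5 kcal/mol, both in electronic energy in the gas phase.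

Does the medium matter to this saddle point? For the continuum models of toluene, going from the gas phase to a conductor-like polarizable continuum model of toluene at B3LYP-D3(BJ)/def2-SVP, in electronic energy, moves the barrier, counted from the separated molecules, by 0.4 kcal/mol, which counts as about the same, and going from the gas phase to the SMD (solvation model based on density) continuum model of toluene at B3LYP-D3(BJ)/def2-SVP, in electronic energy, moves the barrier, counted from the separated molecules, by 0.4 kcal/mol, which counts as about the same. For acetonitrile, going from the gas phase to a conductor-like polarizable continuum model of acetonitrile at B3LYP-D3(BJ)/def2-SVP, in electronic energy, moves the barrier, counted from the separated molecules, by 0.5 kcal/mol, which counts as about the same, and going from the gas phase to the SMD (solvation model based on density) continuum model of acetonitrile at B3LYP-D3(BJ)/def2-SVP, in electronic energy, moves the barrier, counted from the separated molecules, by 0.2 kcal/mol, which counts as about the same.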